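The two alkyne carbons of `C[C:9]#[C:2]C.CC(=O)OC[S:7][OH:1]>>CC(=O)OC[S@:7](/[C:2](C)=[CH:9]/C)=[O:1]`, C2 and C9, each bear a methyl group, and the sulfur atom S7 bears an acetoxymethyl group, whose methylene carbon is joined to the ester oxygen of an acetate. As drawn, from left to right, this step is a syn addition of a sulfenic acid to an alkyne over five centres, giving the vinyl sulfoxide. Two molecules stand on the left: the alkyne, with C2 and C9 joined by a triple bond, and the sulfenic acid, in which S7 is singly bonded to the hydroxyl oxygen O1, which carries H1. One molecule stands on the right, the vinyl sulfoxide, and it contains every atom of both. Two bonds form and one breaks. The new C2-S7 bond joins the sulfur to one alkyne carbon, and the new C9-H1 bond places the former hydroxyl hydrogen on the other. O1-H1 breaks, which leaves O1 bonded to sulfur alone. C2 and C9 are equivalent in the alkyne, so either carbon can be the one that takes the sulfur, and the connectivity of the product is the same. C9-C2, drawn triple on the left, is drawn double on the right. The bond between sulfur and oxygen, drawn single on the left, is drawn double on the right. The product is drawn with one defined configuration at S7, and the methyl group on C9 stands trans to S7 across the double bond. Each reaction energy is the difference between the separate, relaxed molecules of the two sides: what the product side has, less what the reactant side has; a single level serves throughout, B3LYP-D3(BJ)/def2-SVP in the gas phase, for geometries and harmonic frequencies too; in this class two molecules become one; each species counts as an ideal gas at 1 atm, 298.15 K. In electronic energy the reaction energy is -17.5 kcal/mol, in free energy -2.8 kcal/mol: this step's correction comes to +14.7 kcal/mol. By itself the entropy term is +13.0 kcal/mol: of two molecules' translation and rotation only one molecule's is left in the product; the remaining +1.7 kcal/mol of the correction comes from zero-point energy and thermal enthalpy. Taking every class together, over 22,021 computed steps in which two molecules become one, none larger than 28 non-hydrogen atoms, the corrections centre on a median of +18.1 kcal/mol, with four in five between +16.1 kcal/mol and +19.7 kcal/mol; for a similar step of a class not counted here: add 18.1 kcal/mol to its electronic reaction energy; margin 2.0 kcal/mol. The margin is too narrow for some kinds of joining, though, whose correction is only about 15 kcal/mol. The 289 steps counted for this class have their median correction at +15.2 kcal/mol, and four in five of the corrections lie between +14.0 kcal/mol and +16.5 kcal/mol; this step lies inside that range. With the class known, add 15.2 kcal/mol to a further step's electronic reaction energy to get the one in free energy, with a margin of 1.3 kcal/mol (how far that range reaches from its median); both margins are on the correction between the two kinds of energy, neither on the level's own error. On this step, by the count of molecules alone, -17.5 kcal/mol plus 18.1 kcal/mol gives 0.6 kcal/mol, 3.4 kcal/mol from the computed -2.8 kcal/mol: outside the count's margin of 2.0 kcal/mol. With the class known, -17.5 kcal/mol plus 15.2 kcal/mol comes to -2.3 kcal/mol, which leaves 0.5 kcal/mol to the computed -2.8 kcal/mol, inside the class's margin of 1.3 kcal/mol; of the two the class's rule lands nearer.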